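Five reacting atoms make up the ring at the saddle point of `[CH:5]#[N+:9][NH-:7].C1CC[C:1](=[O:4])C1>>C1CC[C:1]2(C1)[NH:7][N:9]=[CH:5][O:4]2`: C5, N9, N7, C1 and O4. As drawn, from left to right, this step is a 1,3-dipolar cycloaddition of a nitrile imine to a carbonyl group. Left side, for my own later use: `[CH:5]#[N+:9][NH-:7]` is a chain of three heavy atoms, C5, N9 and N7 in that sequence. C5 carries one hydrogen and a triple bond to N9. N9 carries the formal plus charge and has no hydrogen. N7 carries the formal minus charge and one hydrogen. Each end of the chain has a hydrogen as its only substituent, and the chain holds nothing beyond these three heavy atoms. The partner, `C1CC[C:1](=[O:4])C1`, is cyclopentanone: a five-membered carbon ring with C1 as its carbonyl carbon, double-bonded to O4. Two ring methylene groups flank C1, the ring has no other substituent, and this molecule has no formal charge.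

Now the pairing, and it is worth noting which way round it runs: the carbon end of the chain meets the oxygen, and the nitrogen end meets the carbonyl carbon. C5-O4 forms. N7-C1 forms. C5-N9 drops to a double bond, and O4-C1 drops to a single bond. N9-N7 is drawn single on both sides of the arrow.

What is new in `C1CC[C:1]2(C1)[NH:7][N:9]=[CH:5][O:4]2` is a five-membered ring holding one oxygen and two nitrogens, free of formal charges as drawn. C1 is now a spiro centre, shared with the carbon ring and bearing O4 and N7. C5 bears its hydrogen and a double bond to N9, and N7 bears its hydrogen.

Counted from the separated molecules; in this class two molecules meet at the saddle point; all at B3LYP-D3(BJ)/def2-SVP in the gas phase, the geometries and harmonic frequencies too. Vibrations keep half a quantum each even at absolute zero: the zero-point energy; its change on the way to the saddle point goes into the barrier. The barrier goes from 8.0 kcal/mol in electronic energy to 9.5 kcal/mol with zero-point energy: by +1.5 kcal/mol. 39 reactions counted for the class: a median correction of +1.4 kcal/mol, four in five between +0.8 kcal/mol and +1.9 kcal/mol. A margin of 0.6 kcal/mol around the electronic barrier plus 1.4 kcal/mol took in at least four in five of these reactions: keep it for a further reaction. Here: 8.0 kcal/mol plus 1.4 kcal/mol makes 9.4 kcal/mol, against 9.5 kcal/mol computed: 0.1 kcal/mol apart, inside the margin.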